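`CC(C)[c:8]1o[n:7][c:11](-[c:4]2[c:1]([Cl:5])ccc[c:9]2[Cl:2])[c:12]1[CH2:3][O:6]c1ccc(N(C)C(=O)c2cccc(C(=O)O)c2)c(Cl)c1`
`Cc1nc2[c:20]([c:18](-[c:19]3[cH:14]cc(Cl)c[c:15]3[Cl:21])[c:16]1[CH2:13]N)C(=[O:22])N(C[C@@H]1CCCO1)C2`

I start with the rings. Compound P joins a benzene ring to a five-membered ring holding adjacent oxygen and nitrogen, and the single bond C4-C11 links them. Here it is: `CC(C)[c:8]1o[n:7][c:11](-[c:4]2[c:1]([Cl:5])ccc[c:9]2[Cl:2])[c:12]1[CH2:3][O:6]c1ccc(N(C)C(=O)c2cccc(C(=O)O)c2)c(Cl)c1` Compound Q joins a benzene ring to a pyridine ring through the single bond C19-C18, and a five-membered lactam is fused onto that pyridine. Here it is: `Cc1nc2[c:20]([c:18](-[c:19]3[cH:14]cc(Cl)c[c:15]3[Cl:21])[c:16]1[CH2:13]N)C(=[O:22])N(C[C@@H]1CCCO1)C2` Each shows a rotation about the bond between two aromatic rings, by way of the flat form.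

I compare the axes first. Each one runs from a benzene carbon to a carbon of a ring with nitrogen in it. Each benzene ring carries chlorine. The partner ring differs: five-membered in compound P, six-membered and fused in compound Q. I fix my frame before I touch any energy. Gas phase and electronic energy hold throughout, and the start of the turn is the zero. Trained on ωB97M-V/def2-TZVPD data, the neural network potential OrbMol v2 supplied geometries and energies; each barrier comes from one starting conformer only. One saddle point was located for each; other ways were not computed.

Now compound P. I list the neighbours of the moving bond. Of the four atoms beside the axis of compound P, C12 bears a methylene carbon, N7 is bare, C9 bears a chlorine and C1 bears a chlorine. That methylene carbon is C3, and it carries O6, where an aryl ether runs on. I follow the ring edges through the turn. Going through the plane brings C9 of compound P past N7 and C1 past C12. The twist about C4-C11 of compound P moves from about 85° through 3° at the saddle point to about 75°. The path crosses a saddle point 20.5 kcal/mol above the start for compound P. I check the contacts. Cl2···N7 of compound P at 2.71 Å is the closest contact on its side at the saddle point. At the saddle point Cl5···H3 of compound P is down to 2.41 Å. I glance at the side chain too. C12-C3 of compound P turns as well on the way. At the saddle point the torsion angle C8-C12-C3-O6 of compound P comes to 102°. I compare the two ends. The two minima of compound P lie 0.5 kcal/mol apart, too little to call one the lower.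

Compound Q gets the same reading. Next to the axis of compound Q, C14 bears a hydrogen, C15 bears a chlorine, C16 bears a methylene carbon and C20 belongs to a fused ring. That methylene carbon holds an amino group. O22 is the carbonyl oxygen of the lactam, one atom along from C20. A further chlorine sits opposite C19 on the benzene ring. In the flat form of compound Q C15 lines up with C16, and C14 with C20. The twist of one ring against the other of compound Q goes from about 85° before the turn to 5° at the saddle point and to about 75° after the turn. My energies give a 35.6 kcal/mol barrier for compound Q. Two atom pairs now meet. Cl21···H13 of compound Q closes to 2.43 Å at the saddle point. H14···O22 of compound Q at 2.16 Å is the closest contact on its side at the saddle point. Before the turn C19-C18 of compound Q is 1.49 Å, at the saddle point 1.51 Å, after the turn 1.49 Å. Start and end of compound Q differ by 0.0 kcal/mol and count as level.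

Which pass costs more? From compound P to compound Q the barrier goes up by 15.1 kcal/mol. More than the nearest groups differs between them.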